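We read the groups off the drawing first: `C[N+:1](=[CH2:2])[CH-:10][C:8](C1CC1)=[C:7](C)[CH3:6]>>C[N:1]([CH3:2])/[CH:10]=[C:8](/C1CC1)[C:7](C)=[CH2:6]`. N1 carries a methyl group, a double bond to the methylene carbon C2, and a single bond to C10; N1 bears the formal positive charge and C10 the formal negative one. C10 is joined to C8, and C8 carries a cyclopropyl ring and a double bond to C7. C7 in turn carries two methyl groups, and C6 is one of them, with H6 among its hydrogens.

The step drawn here, read from left to right, is a [1,6] shift of hydrogen from a methyl group, cis to the dipole on the far carbon of the vinyl group, to the methylene end of a vinyl azomethine ylide, giving an N-methyl-1-aminodiene.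

Setting the two sides against each other, we see that H6-C6 breaks and H6-C2 forms. Along the chain between those two carbons, N1-C2 drops to a single bond, C8-C10 rises to a double bond, C7-C8 drops to a single bond and C6-C7 rises to a double bond.

The drawing ends there, and we turn to the calculation. The saddle point and the minima on both sides were optimised at B3LYP-D3(BJ)/def2-SVP in the gas phase, and every other level here is a single point on those geometries. How high is the barrier on these structures? What is the reaction energy? And how far do those numbers differ from one level to the next?

Here the level is B3LYP-D3(BJ)/def2-SVP in the gas phase, energies are told in electronic energy and a barrier is measured from the reactant at its lowest located minimum, save where something else is named. The geometry's own level gives the step a 3.4 kcal/mol barrier in electronic energy above the reactant at its lowest located minimum at B3LYP-D3(BJ)/def2-SVP in the gas phase. For the whole step we have a -22.5 kcal/mol reaction energy in electronic energy between the reactant and the product, each at its lowest located minimum at B3LYP-D3(BJ)/def2-SVP in the gas phase.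

We take the change of basis set first, on the same structures, and write up B3LYP-D3(BJ)/6-31G(d). The step now has a 3.7 kcal/mol barrier in electronic energy above the reactant at its lowest located minimum at B3LYP-D3(BJ)/6-31G(d)//B3LYP-D3(BJ)/def2-SVP in the gas phase. Beside it stands a -23.9 kcal/mol reaction energy in electronic energy between the reactant and the product, each at its lowest located minimum at B3LYP-D3(BJ)/6-31G(d)//B3LYP-D3(BJ)/def2-SVP in the gas phase. From B3LYP-D3(BJ)/def2-SVP to B3LYP-D3(BJ)/6-31G(d)//B3LYP-D3(BJ)/def2-SVP the barrier, counted from the reactant at its lowest located minimum, moves by 0.3 kcal/mol: the two values count as about the same; both barriers are in electronic energy in the gas phase.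

Next on the board comes B3LYP/6-31G(d). This single point gives a 4.0 kcal/mol barrier in electronic energy above the reactant at its lowest located minimum at B3LYP/6-31G(d)//B3LYP-D3(BJ)/def2-SVP in the gas phase. For the two ends of the step it gives a -24.1 kcal/mol reaction energy in electronic energy between the reactant and the product, each at its lowest located minimum at B3LYP/6-31G(d)//B3LYP-D3(BJ)/def2-SVP in the gas phase. From B3LYP-D3(BJ)/def2-SVP to B3LYP/6-31G(d)//B3LYP-D3(BJ)/def2-SVP the barrier, counted from the reactant at its lowest located minimum, moves by 0.6 kcal/mol: the two values count as about the same; both barriers are in electronic energy in the gas phase.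

The remaining level brings another functional and another basis set at once: ωB97X-D/def2-TZVP. Here the step has a 6.0 kcal/mol barrier in electronic energy above the reactant at its lowest located minimum at ωB97X-D/def2-TZVP//B3LYP-D3(BJ)/def2-SVP in the gas phase. Its companion number is a -25.2 kcal/mol reaction energy in electronic energy between the reactant and the product, each at its lowest located minimum at ωB97X-D/def2-TZVP//B3LYP-D3(BJ)/def2-SVP in the gas phase. From B3LYP-D3(BJ)/def2-SVP to ωB97X-D/def2-TZVP//B3LYP-D3(BJ)/def2-SVP the barrier, counted from the reactant at its lowest located minimum, rises by 2.6 kcal/mol; both barriers are in electronic energy in the gas phase.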